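Which bonds have to be made and broken in `CC(C)[C:1](C)(C)[c:8]1[n:4][o:2][c:5](=O)[o:7]1>>CC(C)[C:1](C)(C)[N:4]=[C:8]=[O:7].O=[C:5]=[O:2]`, and what stands on each side of the step?

The step drawn here, read from left to right, is a loss of carbon dioxide from a dioxazolone to an isocyanate (the Lossen type).

One bond has to form, C1-N4, and three have to break: C1-C8, N4-O2 and C5-O7. The left side is a single molecule, a five-membered ring carrying a branched alkyl group on one carbon. Its ring atoms, going round, are C8, N4, O2, C5 and O7, with a carbonyl oxygen outside the ring on C5. The alkyl group is attached through C1, a quaternary carbon that bears two methyl groups and an isopropyl group beside its bond to C8. The right side holds two molecules, the isocyanate and carbon dioxide. In the isocyanate the atoms form the chain C1, N4, C8, O7: C1 is now bonded to nitrogen in place of carbon, N4 has C1 in place of O2, and C8-O7 rises to a double bond. O7 is a terminal oxygen there, its bond to C5 being gone. Carbon dioxide is built from C5, O2 and the carbonyl oxygen, and O2-C5 rises to a double bond. With N4-O2 and C5-O7 gone, the ring is cut at two places, and neither product contains a ring.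

Both reaction energies are differences between the separate, relaxed molecules of the two sides, product side less reactant side; in this class one molecule becomes two; the geometries, the harmonic frequencies and the energies all come from one level, B3LYP-D3(BJ)/def2-SVP in the gas phase; 298.15 K, every species an ideal gas at 1 atm. The electronic reaction energy of this step, -41.6 kcal/mol, becomes -56.1 kcal/mol in free energy: the correction amounts to -14.5 kcal/mol. -13.1 kcal/mol is the entropy term by itself: splitting one molecule into two trades vibration for translation and rotation; beside the entropy term stands -1.4 kcal/mol of zero-point energy and thermal enthalpy. Whatever the class, over 8,144 computed steps in which one molecule becomes two, the largest with 24 non-hydrogen atoms, the corrections centre on a median of -15.1 kcal/mol, with four in five between -17.1 kcal/mol and -13.3 kcal/mol; for a step whose class is not counted, that gives: electronic reaction energy less 15.1 kcal/mol, margin 2.0 kcal/mol. That margin comes from the steps counted, most of which lose a small molecule, and does not hold for every class: many steps that split a molecule take off about 18 kcal/mol. Narrowed to this class (256 counted steps) the median correction is -14.1 kcal/mol and four in five fall between -14.6 kcal/mol and -13.7 kcal/mol; the step told here stands inside that range. To estimate the reaction energy in free energy of a further step of this class, take 14.1 kcal/mol off its electronic reaction energy and allow 0.5 kcal/mol, that range's farthest reach from its median; such a margin covers the correction alone and says nothing of how accurate either reaction energy is. The coarser rule, worked on this step, gives -56.7 kcal/mol where the calculation has -56.1 kcal/mol: 0.6 kcal/mol apart, inside the coarser rule's margin of 2.0 kcal/mol. By the class's rule the estimate is -41.6 kcal/mol less 14.1 kcal/mol, or -55.7 kcal/mol: a gap of 0.4 kcal/mol to the computed -56.1 kcal/mol, inside that rule's margin of 0.5 kcal/mol; here the class's rule comes nearer.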